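`Cl[C:8]([CH:5]=[CH2:4])=[CH2:6].CS[C:1]1=[CH:3]C(=O)C=CC1=O`

Two bonds have to be made here, C4-C1 and C6-C3, and you can read them straight off the drawing: `Cl[C:8]([CH:5]=[CH2:4])=[CH2:6].CS[C:1]1=[CH:3]C(=O)C=CC1=O>>CS[C@:1]12C(=O)C=CC(=O)[C@H:3]1[CH2:6][C:8](Cl)=[CH:5][CH2:4]2`. What has to give way to make them? No bond is lost outright. Instead, C1-C3 drops to a single bond, and so do C4-C5 and C8-C6, while C5-C8 rises to a double bond. Where do the substituents sit? C1 carries the methylsulfanyl group and C8 carries the chlorine. In the product, C1, C3, C6, C8, C5 and C4 make up a new six-membered ring.

The step drawn here, read from left to right, is a Diels-Alder reaction.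

At the saddle point the reacting atoms form a ring of six atoms, and the transition state is endo: the rest of the dienophile's ring, the ring that holds C1 and C3, points towards the diene's two inner carbons, C5 and C8. The saddle point and the minima on both sides were optimised at B3LYP-D3(BJ)/def2-SVP. So you have two open questions. How high is the barrier at that level, and what number do the other levels give for this saddle point?

The setting, unless another is named: electronic energy, B3LYP-D3(BJ)/def2-SVP, the gas phase, with a barrier measured from the separated molecules. For this saddle point, the calculation has a barrier that comes to 6.8 kcal/mol above the separated molecules, in electronic energy at B3LYP-D3(BJ)/def2-SVP in the gas phase. What about B3LYP-D3(BJ)/def2-TZVP, a single point on the optimised structures? There you get a barrier that comes to 11.2 kcal/mol above the separated molecules, in electronic energy at B3LYP-D3(BJ)/def2-TZVP//B3LYP-D3(BJ)/def2-SVP in the gas phase. And PBE0-D3(BJ)/def2-TZVP, also a single point? It brings a barrier that comes to 8.1 kcal/mol above the separated molecules, in electronic energy at PBE0-D3(BJ)/def2-TZVP//B3LYP-D3(BJ)/def2-SVP in the gas phase.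

Now the reaction energies, taken in the same order. The optimisation level gives a reaction energy that comes to -42.6 kcal/mol between the separate, relaxed molecules of the two sides, in electronic energy at B3LYP-D3(BJ)/def2-SVP in the gas phase. The next single point gives a reaction energy that comes to -34.3 kcal/mol between the separate, relaxed molecules of the two sides, in electronic energy at B3LYP-D3(BJ)/def2-TZVP//B3LYP-D3(BJ)/def2-SVP in the gas phase. For the third level, you have a reaction energy that comes to -45.8 kcal/mol between the separate, relaxed molecules of the two sides, in electronic energy at PBE0-D3(BJ)/def2-TZVP//B3LYP-D3(BJ)/def2-SVP in the gas phase.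

How large is the shift in the barrier for each single point? Set against B3LYP-D3(BJ)/def2-SVP, B3LYP-D3(BJ)/def2-TZVP//B3LYP-D3(BJ)/def2-SVP raises the barrier, counted from the separated molecules, by 4.4 kcal/mol; both barriers are in electronic energy in the gas phase. For the remaining level, set against B3LYP-D3(BJ)/def2-SVP, PBE0-D3(BJ)/def2-TZVP//B3LYP-D3(BJ)/def2-SVP raises the barrier, counted from the separated molecules, by 1.3 kcal/mol; both barriers are in electronic energy in the gas phase.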